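`Cl[C:1]([CH:2]=[CH2:6])=[CH2:4].O=C[C:8](Br)=[CH2:3]`

Before quoting a barrier, ask what is being counted. The bonds change in a ring of six atoms: C1, C2, C6, C8, C3 and C4. The diene `Cl[C:1]([CH:2]=[CH2:6])=[CH2:4]` brings four of them, in its s-cis shape, and the bromo aldehyde `O=C[C:8](Br)=[CH2:3]` brings C8 and C3; the approach is endo. Two bonds form, C6-C8 and C4-C3. C6-C2, C1-C4 and C8-C3 each drop to a single bond, and C2-C1 rises to a double bond. The product `O=C[C@]1(Br)CC=C(Cl)CC1` holds a six-membered carbocycle with bromine and the aldehyde group on the same carbon.

How high is the saddle point? That question needs a convention: unless something else is named, an energy here is an electronic energy at ωB97M-V/def2-TZVP on geometries from B3LYP-D3(BJ)/def2-SVP in the gas phase, and a barrier is counted from the separated molecules. Under that convention the calculation finds a barrier of 15.5 kcal/mol in electronic energy above the separated molecules at ωB97M-V/def2-TZVP//B3LYP-D3(BJ)/def2-SVP in the gas phase.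

What does the bare electronic energy leave out? Zero-point energy is the vibrational energy that a molecule keeps even in its lowest vibrational state. With it included, the result is a barrier of 17.0 kcal/mol in electronic energy with zero-point energy above the separated molecules at ωB97M-V/def2-TZVP//B3LYP-D3(BJ)/def2-SVP in the gas phase. What does the thermal content add? The next figure is a barrier of 16.6 kcal/mol in enthalpy above the separated molecules at ωB97M-V/def2-TZVP//B3LYP-D3(BJ)/def2-SVP in the gas phase.

And the free energy of two molecules becoming one saddle point? Here the computed value is a barrier of 29.9 kcal/mol in free energy (harmonic, 1 atm) above the separated molecules at ωB97M-V/def2-TZVP//B3LYP-D3(BJ)/def2-SVP in the gas phase. On the geometry level itself, going from electronic energy to free energy (harmonic, 1 atm) at B3LYP-D3(BJ)/def2-SVP in the gas phase raises the barrier, counted from the separated molecules, by 14.4 kcal/mol. How are the softest vibrations handled? The alternative treatment yields a barrier of 30.6 kcal/mol in free energy (low modes after Grimme, 1 atm) above the separated molecules at ωB97M-V/def2-TZVP//B3LYP-D3(BJ)/def2-SVP in the gas phase. Which standard state is meant? At the other one, the harmonic count comes out as a barrier of 28.0 kcal/mol in free energy (harmonic, 1 M) above the separated molecules at ωB97M-V/def2-TZVP//B3LYP-D3(BJ)/def2-SVP in the gas phase, and its counterpart is a barrier of 28.7 kcal/mol in free energy (low modes after Grimme, 1 M) above the separated molecules at ωB97M-V/def2-TZVP//B3LYP-D3(BJ)/def2-SVP in the gas phase.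

From where is the count taken? The two partners form a complex on the way to the saddle point, and that complex is a second possible zero. From it the optimised structures give a barrier of 16.8 kcal/mol in electronic energy above the complex of the two partners at ωB97M-V/def2-TZVP//B3LYP-D3(BJ)/def2-SVP in the gas phase. The free energy from the same zero is a barrier of 21.3 kcal/mol in free energy (harmonic, 1 M) above the complex of the two partners at ωB97M-V/def2-TZVP//B3LYP-D3(BJ)/def2-SVP in the gas phase. How far apart do the two zeros lie on the level of the geometries? There, counted from the complex of the two partners the barrier in electronic energy at B3LYP-D3(BJ)/def2-SVP in the gas phase is 3.2 kcal/mol higher than counted from the separated molecules. The depth of the complex is no sharp number here: in a double-zeta basis close partners borrow each other's basis functions, and that lowers both the complex and the transition state by a few kcal/mol against the separated molecules.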